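How far along its path does the saddle point of this step lie, and where does that stand among steps of its kind?

Let us begin at the reactant end of the path, before any bond has started to change. The step as drawn runs `c1ccc([C@H:7]2[CH:4]=[CH:3][CH2:9]2)nc1>>c1ccc(/[CH:7]=[CH:4]\[CH:3]=[CH2:9])nc1`. The molecule on the left, `C1=C[C@H](c2ccccn2)C1`, holds two rings. One is a ring of four carbons with one double bond in it. The other is a six-membered pyridine ring, attached to the four-carbon ring by a single bond. The molecule on the right, `C=C/C=C\c1ccccn1`, keeps the pyridine ring and carries an open chain of four carbons on it. The step drawn here, read from left to right, is an electrocyclic ring opening of a cyclobutene.

Now take the atoms one by one in the labelled structure. Going round the four-membered ring of the reactant, C7 is bonded to C4, C4 to C3 by the double bond, C3 to C9, and C9 back to C7. C7 carries one hydrogen and the pyridine ring, and it is the one stereocentre drawn in the reactant. The pyridine ring is bound to C7 through the ring carbon next to its nitrogen. That nitrogen stands two bonds from C7. C4 and C3 carry one hydrogen each, and C9 is a methylene carbon with two hydrogens. No other group sits on C4, C3 or C9, and of these four carbons C7 alone bears a substituent.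

What has to change between the two drawings? C7-C9 breaks. It is the one bond that is lost, and with it the four-membered ring opens. The product holds no bond between atoms that were unbonded in the reactant. C7-C4, a single bond on the left, rises to a double bond. C3-C9 rises to a double bond as well. C4-C3 drops to a single bond. The chain on the right runs C7, C4, C3, C9, with C7 attached to the pyridine ring and C9 as the methylene end. Across C7-C4 the product is drawn cis, with the pyridine ring and C3 on the same side. No bond of the pyridine ring stands among those that change.

How far a bond has come means the share that it has made of its change in Wiberg bond order between the path's two ends; energies are electronic, at B3LYP-D3(BJ)/def2-SVP, in the gas phase, counted from the minimum at the reactant end of the path. The step has a barrier of 34.3 kcal/mol and a reaction energy of -9.2 kcal/mol. At the saddle point C7-C9 measures 2.19 Å (bond order 0.55). At the saddle point the breaking bond has come 46% of its way; its class, 210 steps computed alike, has a median of 45%, with eight of ten from 41% to 49%: this step lies inside that span. Cut in two at their median reaction energy, -9.5 kcal/mol, these steps part so: the more downhill half has its saddle points at a median of 46%, the other half at 43%: in this class the two halves do not part clearly; this step is of the less downhill half. Three classes computed alike, in the order of their median reaction energies, each with that median and with the median of how far the bonds have come at its saddle points: a Diels-Alder reaction, 3,848 steps: -34.9 kcal/mol, 35%; a retro-Diels-Alder loss of an alkene from a bicyclooctadiene to an arene, 43 steps: -10.3 kcal/mol, 50%; this step's class, 210 steps: -9.5 kcal/mol, 45%.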